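What barrier and what reaction energy does each of three levels of theory give for the step `O=[C:1]=[C:9](F)F.CC(C)(C(F)(F)F)[C:8]#[CH:6]>>CC(C)(C(F)(F)F)[C:8]1=[CH:6][C:1](=O)[C:9]1(F)F`?

Two bonds have to be made: C9-C8 and C1-C6. The drawn structures show no bond that has to break outright. C9-C1 drops to a single bond, and C6-C8, triple in the alkyne, is double in the product. In the ketene, C1 carries the oxygen and C9 the two fluorines. In the alkyne, C6 is the terminal carbon with its hydrogen, and C8 carries a quaternary carbon with two methyl groups and a trifluoromethyl group. C9 joins the substituted alkyne carbon and C1 joins the terminal one, so the four carbons C1, C6, C8 and C9 close a ring, with the carbonyl group on C1 and the two fluorines on C9.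

As drawn, from left to right, this step is a [2+2] cycloaddition of a ketene with an alkyne to a cyclobutenone.

The saddle point and the minima on both sides were optimised at B3LYP-D3(BJ)/def2-SVP in the gas phase. Two further levels enter as single points on those structures: B3LYP/def2-SVP and M06-2X/6-311+G(d,p). What does going from the level of the geometry to each of the others do to the barrier? How high is the barrier then at each level? And what reaction energy belongs to each?

Unless the sentence names something else, read every energy as electronic energy at B3LYP-D3(BJ)/def2-SVP in the gas phase and every barrier as measured from the separated molecules.

The shifts come next. At B3LYP-D3(BJ)/def2-SVP, in electronic energy, the D3(BJ) dispersion term lowers the barrier, counted from the separated molecules, by 6.1 kcal/mol. Turning to the remaining level, with B3LYP-D3(BJ)/def2-SVP as the reference, M06-2X/6-311+G(d,p)//B3LYP-D3(BJ)/def2-SVP gives a barrier, counted from the separated molecules, that is 3.8 kcal/mol higher, in electronic energy in the gas phase.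

For the barriers themselves, in the same order of levels, with the saddle point and the minima on both sides kept as optimised at B3LYP-D3(BJ)/def2-SVP, the barrier in electronic energy above the separated molecules in the gas phase comes to 2.1 kcal/mol at B3LYP-D3(BJ)/def2-SVP, 8.2 kcal/mol at B3LYP/def2-SVP and 5.9 kcal/mol at M06-2X/6-311+G(d,p).

The last question concerns the step as a whole. The calculation assigns it a -76.0 kcal/mol reaction energy in electronic energy between the separate, relaxed molecules of the two sides at B3LYP-D3(BJ)/def2-SVP in the gas phase. Beside this stands a -70.4 kcal/mol reaction energy in electronic energy between the separate, relaxed molecules of the two sides at B3LYP/def2-SVP//B3LYP-D3(BJ)/def2-SVP in the gas phase. The third entry is a -73.0 kcal/mol reaction energy in electronic energy between the separate, relaxed molecules of the two sides at M06-2X/6-311+G(d,p)//B3LYP-D3(BJ)/def2-SVP in the gas phase.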